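A: Start with `[H]/[N:3]=[CH:6]/[CH:1](O)[CH:4]=O`. C1 carries a hydroxyl group, the formyl carbon C4 and the imine carbon C6. C6 is doubly bonded to N3, which bears one hydrogen.

B: And the product?

A: `O=[CH:4][NH:3]/[CH:6]=[CH:1]/O`. The formyl group now sits on nitrogen, and C1 keeps its hydroxyl group. N3-C4 forms and C4-C1 breaks. As drawn, C1-C6 rises to a double bond and N3-C6 drops to a single bond.

B: So the formyl group moves across three atoms. Which atoms take part?

A: C1, C6, N3 and C4; at the transition state the reacting atoms make a ring of four.

B: What would one say from the structures alone?

A: The forecaster pictured the lone pair on the imine nitrogen attacking the formyl carbon. It reasoned that the carbonyl oxygen would take up alkoxide character for a while. The forecaster expected N3-C4 to change before C4-C1, with cleavage pushed by the enol double bond developing at C1. It therefore expected a path in two stages, addition and then opening of the ring.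

B: And the height of the climb?

A: The forecaster thought that the small ring and an unassisted nitrogen nucleophile should make the step costly, and it guessed a figure on those grounds. The forecaster argued that N3-C4 would need to be largely made before C4-C1 could let go, so that the transition state should be central.

B: Then to the calculation. What are the conventions?

A: Throughout, the level is B3LYP-D3(BJ)/def2-SVP in the gas phase and the energies are given in electronic energy, unless something else is named; a barrier is counted from the minimum at the reactant end of the path. Also, bond orders are Wiberg bond orders in the IAO basis and charges are IAO charges.

B: I would look at the top of the path, at the new bond to nitrogen and the old bond to C1 side by side.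

A: In the calculation, at 59% of the stretch of the path in which the bonds change the electronic energy at B3LYP-D3(BJ)/def2-SVP in the gas phase is 52.0 kcal/mol above the minimum at the reactant end of the path, with N3-C4 at 1.53 Å (bond order 0.85), C4-C1 at 1.98 Å (0.45).

B: Is that the saddle point itself?

A: Yes: the transition state comes at 59% of the stretch of the path in which the bonds change. On its position, the blind forecast that the transition state would be central does not hold: judged by how far the bond changes have come, the transition state is late.

B: What does the climb amount to?

A: The path has a 52.0 kcal/mol barrier in electronic energy above the minimum at the reactant end of the path at B3LYP-D3(BJ)/def2-SVP in the gas phase. A single-point energy on the same geometries yields a 56.1 kcal/mol barrier in electronic energy above the minimum at the reactant end of the path at ωB97M-V/def2-TZVP//B3LYP-D3(BJ)/def2-SVP in the gas phase.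

B: How does the figure from the structures compare?

A: The blind forecast of 30.0 kcal/mol for the barrier in electronic energy above the minimum at the reactant end of the path at B3LYP-D3(BJ)/def2-SVP in the gas phase lies 22.0 kcal/mol under the calculated value.

B: Now the sequence of the two bonds. Where does each reach its midpoint?

A: Computed along the path, N3-C4 is half changed at 44% of the stretch of the path in which the bonds change, and C4-C1 is half changed at 57% of that stretch.

B: Does that decide the question?

A: Regarding the sequence: the blind forecast that N3-C4 would change before C4-C1 along the path has the numbers leaning in its favour: they put N3-C4 ahead, though not by enough on every measure for a firm call.

B: And does the path divide into an addition and an opening?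

A: As to its shape, the forecast that the path would run in two stages does not hold: along the path the bonds change in one stage.

B: Finally the product end. What remains between C4 and C1 there, and what has the bond to nitrogen become?

A: Close to the end, at 99% of the stretch of the path in which the bonds change the electronic energy at B3LYP-D3(BJ)/def2-SVP in the gas phase is 27.2 kcal/mol above the minimum at the reactant end of the path, with N3-C4 at 1.41 Å (bond order 1.14), C4-C1 at 2.43 Å (0.06).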